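`C[C:5](N)([NH2:6])[C@@H:2](C)[CH:8]=O`

Note to self: start from the ring, which exists at the saddle point, where the reacting atoms C5, N6, C8 and C2 form a ring of four atoms, in the reaction `C[C:5](N)([NH2:6])[C@@H:2](C)[CH:8]=O>>C/[C:5](N)=[CH:2]\C.O=[CH:8][NH2:6]`. In this step, as in every member of its class, a carbon-nitrogen bond forms, a carbon-carbon bond breaks, a carbon-nitrogen bond breaks and a carbon-carbon single bond becomes a double bond; the members are steps that start from one molecule, all from two public data sets and recomputed here. Membership goes by the changing bonds and by which of them share an atom, not by what else the molecule bears; the largest member has 10 non-hydrogen atoms.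

Now the molecule itself. The reactant `C[C:5](N)([NH2:6])[C@@H:2](C)[CH:8]=O` is an aldehyde with a carbon bearing two amino groups next to its stereocentre. C5 bears a methyl group, an unlabelled amino group, the amino group of N6, and C2. C2 is the stereocentre: it bears one hydrogen, a methyl group, C5 and the aldehyde carbon C8. C8 has its own hydrogen and a double bond to oxygen. N6 carries two hydrogens.

The new bond is N6-C8, between the amino nitrogen on C5 and the aldehyde carbon. C2-C8 breaks. C5-N6 breaks too, and C5-C2 rises to a double bond. One molecule gives two here. One product is the enamine `C/[CH:2]=[C:5](\C)N`, whose new double bond joins C5, now bearing a methyl group and the other amino group, to C2, now bearing a hydrogen and a methyl group. The other is formamide, `[NH2:6][CH:8]=O`, where C8 now bears its hydrogen, its oxygen and N6.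

In this class one molecule passes through the saddle point; its barriers here are measured from the minimum at the reactant end of the path, at B3LYP-D3(BJ)/def2-SVP, on that level's own geometries and harmonic frequencies, the gas ideal at 1 atm, 298.15 K. Three terms lead from the electronic barrier to the free energy of activation: zero-point energy, thermal enthalpy, and minus the temperature times the entropy, each as a change. This step's barrier: 39.0 kcal/mol in electronic energy, 39.1 kcal/mol in free energy; the correction is +0.1 kcal/mol. +1.9 kcal/mol is the entropy term by itself: translation and nearly all rotation of the single molecule carry through to the saddle point unchanged. 387 of this class's steps give a median correction of -1.9 kcal/mol; their middle four fifths span -3.4 kcal/mol to -0.8 kcal/mol; the step told here lies over that range. To estimate a further step of this class, take 1.9 kcal/mol off its electronic barrier and expect to be within 1.5 kcal/mol, as for at least four in five counted steps. What the median correction gives here, 37.1 kcal/mol, misses the computed 39.1 kcal/mol by 2.0 kcal/mol: outside the margin.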